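`c1cncc([C:3]([CH:1]=[C:9]=[O:10])=[O:8])c1.C[C:2](C(F)(F)F)=[O:7]`

Take O8-C2 and C9-O7 in `c1cncc([C:3]([CH:1]=[C:9]=[O:10])=[O:8])c1.C[C:2](C(F)(F)F)=[O:7]>>C[C@:2]1(C(F)(F)F)[O:8][C:3](c2cccnc2)=[CH:1][C:9](=[O:10])[O:7]1`: those are the two bonds you have to make, and none has to be broken outright. What does each partner bring to them? One partner is `[O:10]=[C:9]=[CH:1][C:3](=[O:8])c1cccnc1`: a six-membered ring with one nitrogen bears the carbonyl carbon C3, with O8 double-bonded to it. C3 is joined to C1, which carries one hydrogen, and C1 runs on by a double bond to C9, which has a double bond to O10. The other partner is `C[C:2](=[O:7])C(F)(F)F`: a ketone whose carbon C2 bears a methyl group and a trifluoromethyl group, with O7 double-bonded to C2.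

What becomes of the double bonds? O8-C3 drops to a single bond. C1-C9 drops to a single bond, and so does C2-O7. C3-C1 rises to a double bond. So O8 keeps its bond to C3 and gains one to C2, while O7 keeps its bond to C2 and gains one to C9.

Now walk around the product, `C[C@@:2]1(C(F)(F)F)[O:7][C:9](=[O:10])[CH:1]=[C:3](c2cccnc2)[O:8]1`: C2, O8, C3, C1, C9, O7 and back to C2. That is a ring of six atoms, four of them from one partner and two from the other. O10 stays outside the ring as the carbonyl oxygen on C9. C2 now carries four different groups, namely methyl, trifluoromethyl, O7 and O8, and the product is drawn with one configuration there. The nitrogen-bearing ring stays attached to C3, and the methyl and trifluoromethyl groups stay on C2. How high does this step stand?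

Energies are electronic, at B3LYP-D3(BJ)/def2-SVP; the barrier is counted from the complex of the two partners; each number in a solvent rests on single points at the gas-phase geometries and is set against the gas phase; 0.5 kcal/mol or less counts as about the same. In the calculation this step has a barrier of 5.2 kcal/mol in the gas phase. In acetonitrile the conductor-like model raises the barrier by 1.7 kcal/mol and SMD raises it by 1.3 kcal/mol. In toluene the conductor-like model raises the barrier by 0.9 kcal/mol and SMD raises it by 0.5 kcal/mol: the second counts as about the same as in the gas phase. Acetonitrile leaves the barrier 0.8 kcal/mol above where toluene leaves it, both in the conductor-like model. The charges are IAO charges. The labelled atoms are the ketene carbons C1 and C9 with the oxygen O10, the carbonyl carbon C3 with its oxygen O8, and the ketone carbon C2 with its oxygen O7; at them O8-C2 and C9-O7 form, C3-C1 rises to a double bond, and O8-C3, C1-C9 and C2-O7 each drop to a single bond. Signs aside, the labelled atoms bear about as much charge at the transition state as at the reactant end of the path. In every 100 steps computed alike whose labelled atoms bear about as much charge, signs aside, at the transition state, acetonitrile in the conductor-like model lowers the barrier in 47, raises it in 18 and leaves it about the same in 35: this step belongs to the 18 with the higher barrier; in SMD acetonitrile raises this step's barrier.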